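I begin with what the forecaster had. It could see the structures, the bonds that change, the level and the medium. It could see no number from the calculation. I put the same drawing in front of me: `C[C:5](/[CH:7]=[CH:8]/COC[CH:1]=[CH2:6])=[CH2:3]>>C[C:5]1=[CH:7][C@@H:8]2COC[C@H:1]2[CH2:6][CH2:3]1`. As drawn, from left to right, this step is an intramolecular Diels-Alder reaction.

I read the chain. C3, C5, C7 and C8 make up the diene, and a methyl group sits on C5. C1 and C6 are the vinyl end of the other arm. An ether oxygen stands in the link between C8 and C1, with a methylene on each side. Two bonds form: C8-C1 and C3-C6. C7-C5 rises to a double bond. C8-C7, C5-C3 and C1-C6 each drop to a single bond. Now I count the rings of the drawn product. One ring has six carbons and holds the double bond. The other has five atoms and holds the oxygen. This path makes the trans ring fusion.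

Now the forecaster's reasoning. The forecaster judged the alkene plain and the methyl group weakly donating. It expected the electronics to stay close to the parent case. The forecaster reasoned that the short tether would hold C8 and C1 close. It expected C8-C1 to be the shorter forming bond. C3-C6 should stay longer, with no tether between its ends. The forecaster thought the trans approach would raise the barrier. The barrier should also pay for turning the diene into its cisoid arrangement. It should pay for folding the chain as well, since energies start from the open-chain minimum. The forecaster inferred a barrier figure from these costs. The forecaster expected a saddle point central between reactant and product.

Now the calculation. What kind of saddle point do I have? The optimised structure has a single imaginary frequency of 478i cm-1. The path runs in one stage. What does that mode do to the two new bonds? C8-C1 makes up 43% of the stretching of the two forming bonds in the imaginary mode, and C3-C6 makes up 57% of the stretching of the two forming bonds in the imaginary mode.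

Next I take the distances, one bond at a time. The structure shows a C8-C1 distance of 2.18 Å at the transition state. The forecast of 2.12 Å for C8-C1 is 0.06 Å shorter than the calculated value and counts as a hit. On the other side of the new ring stands a C3-C6 distance of 2.30 Å. The forecast of 2.30 Å for C3-C6 is exactly the calculated value and counts as a hit. I set the two side by side. C3-C6 at the transition state, 2.30 Å, is longer than C8-C1, 2.18 Å. For scale, I look at the product, which has a C8-C1 distance of 1.53 Å at the product end of the path and a C3-C6 distance of 1.54 Å.

My next measure is how far each bond has changed. Bond orders are Wiberg bond orders in the IAO basis and charges are IAO charges, at B3LYP-D3(BJ)/def2-SVP. At the saddle point I find C8-C1 with a bond order of 0.35 at the transition state and C3-C6 with a bond order of 0.36. How far along is that? C8-C1 has covered 36% of the way to its product bond order, and C3-C6 has covered 36% of the way to its product bond order. C3-C6 and C8-C1 are about equally far along at the transition state, with a synchronicity of 1.00 at the transition state. Along the path C3-C6 and C8-C1 change together. On average the two forming bonds stand at 36% of their change in bond order at the transition state. Now the position of the saddle point. The blind forecast that the transition state would be central does not hold: the saddle point is early.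

I turn to the old frame. It carries C7-C5 with a bond order of 1.34 at the transition state and C8-C7 with a bond order of 1.48. The remaining pair are C5-C3 with a bond order of 1.50 and C1-C6 with a bond order of 1.52.

Charges I read in pairs, atom by atom. C8 carries -0.14 e on C8 at the reactant end of the path, then -0.11 e on C8 at the transition state. C1 carries -0.14 e on C1 at the reactant end of the path, then -0.14 e on C1 at the transition state. C3 carries -0.30 e on C3 at the reactant end of the path, then -0.27 e on C3 at the transition state. C6 carries -0.29 e on C6 at the reactant end of the path, then -0.29 e on C6 at the transition state.

Energies come at the end. Unless something else is named, barriers are counted from the reactant at its lowest located minimum and given in electronic energy, in the gas phase, at ωB97M-V/def2-TZVP//B3LYP-D3(BJ)/def2-SVP. The step as a whole carries a -37.4 kcal/mol reaction energy at ωB97M-V/def2-TZVP//B3LYP-D3(BJ)/def2-SVP in the gas phase, in electronic energy, between the reactant and the product, each at its lowest located minimum. The climb to the saddle point comes out as a barrier of 27.9 kcal/mol at ωB97M-V/def2-TZVP//B3LYP-D3(BJ)/def2-SVP in the gas phase, in electronic energy, above the reactant at its lowest located minimum. The blind forecast of 28.0 kcal/mol for the barrier in electronic energy above the reactant at its lowest located minimum at ωB97M-V/def2-TZVP//B3LYP-D3(BJ)/def2-SVP in the gas phase lies 0.1 kcal/mol over the calculated value and counts as a hit.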